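Look first at what is drawn, before you think about any energy. You have the diene `CO[C:1]([CH:4]=[CH2:3])=[CH2:2]` and the aldehyde `N#Cc1cccc([CH:8]=[O:7])c1`. Which groups sit near the reacting atoms? A methoxy group sits on C1, and C1 is bonded to both C2 and C4. In the second member, `FC(F)(F)[C:1]([CH:4]=[CH2:3])=[CH2:2]`, a trifluoromethyl group takes that same position, and the aldehyde with its cyano group stays as it was. Two bonds form, C3-C8 and C2-O7, so a ring of six atoms closes, here in the methoxy product `CO[C:1]1=[CH:4][CH2:3][C@@H:8](c2cccc(C#N)c2)[O:7][CH2:2]1`. C1 is in neither new bond, but it stands next to C2, one end of C2-O7.

What should such a change do? The forecaster reasoned that the methoxy group would push density into the diene and raise its highest occupied orbital, and that this should narrow the gap to the carbonyl. It reasoned that the trifluoromethyl group would pull density out and widen that gap. The forecaster concluded that the methoxy member would have the lower barrier, and it guessed the size of the gap between them. Here the level is ωB97M-V/def2-TZVP//B3LYP-D3(BJ)/def2-SVP in the gas phase, energies are told in electronic energy and a barrier is measured from the separated molecules, save where something else is named. The blind forecast that the methoxy member would have the lower barrier does not hold: the barrier in electronic energy above the separated molecules at ωB97M-V/def2-TZVP//B3LYP-D3(BJ)/def2-SVP in the gas phase for the methoxy member, 28.8 kcal/mol, is higher than that for the trifluoromethyl member, 22.3 kcal/mol. As for the size of the gap, the blind forecast of 6.0 kcal/mol for the gap by which the methoxy member would lie below the other, both barriers taken in electronic energy above the separated molecules at ωB97M-V/def2-TZVP//B3LYP-D3(BJ)/def2-SVP in the gas phase, came out 12.5 kcal/mol too large.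

What does the swap do to the barrier, then? The barrier in electronic energy above the separated molecules at ωB97M-V/def2-TZVP//B3LYP-D3(BJ)/def2-SVP in the gas phase of the trifluoromethyl member lies 6.5 kcal/mol below that of the methoxy member.

Now look at each transition state, both of them endo, with the reacting atoms in a ring of six. By bond order is meant the Wiberg bond order in the IAO basis, by charge the IAO charge, at B3LYP-D3(BJ)/def2-SVP. The group stands on C1, and C1 is bonded to C2. The next bond to ask about is C2-O7. At the transition state of the trifluoromethyl member, C2-O7 and C3-C8 are about equally far along. The two members are about the same in the mean share of their change in bond order that the two forming bonds have made, the charge on C3 and the synchronicity, all at the transition state. The transition state is central in both members.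

Where does the step end? The reaction energy in electronic energy between the separate, relaxed molecules of the two sides at ωB97M-V/def2-TZVP//B3LYP-D3(BJ)/def2-SVP in the gas phase for the methoxy member, -25.3 kcal/mol, is higher than that for the trifluoromethyl member, -27.6 kcal/mol. You can also read the barriers at the geometry's own level, where the barrier in electronic energy above the separated molecules at B3LYP-D3(BJ)/def2-SVP in the gas phase for the trifluoromethyl member, 16.4 kcal/mol, is lower than that for the methoxy member, 22.9 kcal/mol.

What about the atoms at the ends of the new bonds? At the carbon of the aldehyde, the charge on C8 at the transition state of the trifluoromethyl member, 0.16 e, is more positive than that at the transition state of the methoxy member, 0.13 e. The oxygen end shows -0.44 e on O7 at the transition state of the methoxy member, beside -0.42 e on O7 at the transition state of the trifluoromethyl member. Back at the atom next to the changed group, the charge on C2 at the transition state of the trifluoromethyl member, -0.11 e, is more positive than that at the transition state of the methoxy member, -0.18 e.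

Does the charge on C2 at the transition state go along with the barrier in this pair?

In this pair the lower barrier in electronic energy above the separated molecules at ωB97M-V/def2-TZVP//B3LYP-D3(BJ)/def2-SVP in the gas phase goes with the less negative charge on C2 at the transition state.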